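Notes to self on this fork. In `C/[C:3](c1ccc(C#N)cc1)=[S+:4]\[O-:8]` the carbon C3 carries a methyl group and an aryl ring with a cyano group at its para position. C3 is double-bonded to S4, which has a formal plus charge and holds O8 with a formal minus charge. The other partner, `FC(F)(F)[C:9]#[CH:2]`, is a terminal alkyne: C9 carries the trifluoromethyl group, C2 carries a hydrogen, and a triple bond joins the two.

The two ends C3 and O8 have to close onto the two ends C9 and C2, and that can happen in two ways. The substituted carbon at carbon path puts the substituted carbon C9 on the carbon end: `C/[C:3](c1ccc(C#N)cc1)=[S+:4]\[O-:8].FC(F)(F)[C:9]#[CH:2]>>C[C@:3]1(c2ccc(C#N)cc2)[S:4][O:8][CH:2]=[C:9]1C(F)(F)F`. Here C3-C9 and O8-C2 form. The substituted carbon at oxygen path puts C9 on the oxygen end: `C/[C:3](c1ccc(C#N)cc1)=[S+:4]\[O-:8].FC(F)(F)[C:9]#[CH:2]>>C[C@:3]1(c2ccc(C#N)cc2)[S:4][O:8][C:9](C(F)(F)F)=[CH:2]1`. Here C3-C2 and O8-C9 form. In both products C3-S4 drops to a single bond, C2-C9 drops to a double bond, and the ring has five atoms: C3, S4, O8, C2 and C9. The ring atoms are the same, and the paths differ in which alkyne carbon sits beside C3 and which beside O8.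

What should one expect from the drawn structures? The forecaster reasoned that the empty orbital of the alkyne would be polarised toward C2 and that C2 would be the electrophilic end. The forecaster thought that C3 would be the softer nucleophilic end and should seek C2. The forecaster argued that joining C9 to C3 would force the trifluoromethyl group into the wedge between the methyl group and the aryl ring. The forecaster reasoned that O8 would be a small and open partner for C9. The forecaster expected that the two barriers would lie close together and that the substituted carbon at oxygen path would have the lower one.

Barriers are counted from the separated molecules; unless something else is named they are given in electronic energy, in the gas phase, at ωB97M-V/def2-TZVP//B3LYP-D3(BJ)/def2-SVP. The blind forecast that the substituted carbon at oxygen path would have the lower barrier does not hold: the barrier in electronic energy above the separated molecules at ωB97M-V/def2-TZVP//B3LYP-D3(BJ)/def2-SVP in the gas phase on the substituted carbon at oxygen path, 20.0 kcal/mol, is higher than that on the substituted carbon at carbon path, 17.6 kcal/mol. On the size of the gap, the blind forecast of 2.0 kcal/mol for the gap by which the substituted carbon at oxygen path would lie below the other, both barriers taken in electronic energy above the separated molecules at ωB97M-V/def2-TZVP//B3LYP-D3(BJ)/def2-SVP in the gas phase, came out 4.4 kcal/mol too large.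

Now to the saddle points, where the reacting atoms form a ring of five atoms on both paths. Starting with the pair that joins C9 to C3, the optimised structure shows lengths of 2.39 Å for C3-C9 and 2.00 Å for O8-C2 at the transition state of the substituted carbon at carbon path. Its rival, with C9 going to O8, has lengths of 2.25 Å for C3-C2 and 2.08 Å for O8-C9 at the transition state of the substituted carbon at oxygen path.

Bond orders are Wiberg bond orders in the IAO basis, at B3LYP-D3(BJ)/def2-SVP. For the pair that joins C9 to C3, the two forming bonds have made 29% of their change in bond order on average at the transition state of the substituted carbon at carbon path, with a synchronicity of 0.89 at the transition state of the substituted carbon at carbon path. For the pair that joins C9 to O8, the two forming bonds have made 30% of their change in bond order on average at the transition state of the substituted carbon at oxygen path, with a synchronicity of 0.95 at the transition state of the substituted carbon at oxygen path. On position along the path, the transition state is early in both paths.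

Back to the fork itself: the substituted carbon at carbon path is favoured over the substituted carbon at oxygen path, of the paths computed. The barrier in electronic energy above the separated molecules at ωB97M-V/def2-TZVP//B3LYP-D3(BJ)/def2-SVP in the gas phase of the substituted carbon at carbon path lies 2.4 kcal/mol below that of the substituted carbon at oxygen path.

What sets the two transition states apart? On bond progress, the mean share of their change in bond order that the two forming bonds have made at the transition state of the substituted carbon at oxygen path, 30%, and that at the transition state of the substituted carbon at carbon path, 29%, are about the same. As for how evenly the two new bonds are made, the synchronicity at the transition state of the substituted carbon at carbon path, 0.89, is smaller than that at the transition state of the substituted carbon at oxygen path, 0.95.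

Past the saddle points lie the products, `C[C@]1(c2ccc(C#N)cc2)SOC=C1C(F)(F)F` and `C[C@@]1(c2ccc(C#N)cc2)C=C(C(F)(F)F)OS1`, and the reaction energy in electronic energy between the separate, relaxed molecules of the two sides at ωB97M-V/def2-TZVP//B3LYP-D3(BJ)/def2-SVP in the gas phase on the substituted carbon at oxygen path, -51.9 kcal/mol, is higher than that on the substituted carbon at carbon path, -54.8 kcal/mol. For a second view of the gap, the barrier in electronic energy above the separated molecules at B3LYP-D3(BJ)/def2-SVP in the gas phase on the substituted carbon at oxygen path, 11.1 kcal/mol, is higher than that on the substituted carbon at carbon path, 7.1 kcal/mol.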